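The bonds to make and break go by the labels in `C[C:2](C)=[C:6](N)/[N:5]=[CH:7]/C>>C[C:2]1(C)[C:6](N)=[N:5][CH:7]1C`: C2-C7, C6-C2, C6-N5 and C7-N5. The steps classed with this one are steps that start from one molecule, taken from a public data set and computed anew; they share one pattern of bonds with it: a carbon-carbon bond forms, a carbon-nitrogen single bond becomes a double bond, a carbon-carbon double bond becomes a single bond and a carbon-nitrogen double bond becomes a single bond. In the steps of one class the same bonds change and the same ones share an atom; the members have at most 10 non-hydrogen atoms. For my own later use, here is the drawing atom by atom. The reactant is a single open-chain molecule, built on the four-atom run C2, C6, N5, C7, with a double bond at each end of the run and the single bond C6-N5 in the middle. C2 carries two methyl groups on top of its double bond to C6. C6 carries an amino group and is bonded to N5. N5 has only its two neighbours in the run, C6 and C7. C7 carries one methyl group and one hydrogen. The two ends of the run, C2 and C7, are the atoms that join: C2-C7 forms. C6-C2 drops to a single bond, C7-N5 drops to a single bond, and C6-N5 rises to a double bond. At the saddle point the reacting atoms make a ring of four atoms. The product has a four-membered ring with one nitrogen in it and a carbon-nitrogen double bond inside the ring. The amino group sits on the doubly bonded ring carbon, and the ring carbons C2 and C7 are both saturated, one with two methyl groups and the other with methyl and hydrogen. Counted from the minimum at the reactant end of the path: electronic energies, gas phase, geometries from B3LYP-D3(BJ)/def2-SVP throughout. This step's barrier reads 32.2 kcal/mol at B3LYP-D3(BJ)/def2-SVP and 32.8 kcal/mol at ωB97M-V/def2-TZVP, a move by +0.6 kcal/mol. In its class, 289 steps computed alike, the same change comes to -0.8 kcal/mol in the median and to between -3.4 kcal/mol and +0.7 kcal/mol in eight of ten: this step lies inside that span. Here the allowance outweighs the class's median move, -0.8 kcal/mol; take the barrier at B3LYP-D3(BJ)/def2-SVP of a next step computed alike and add the median of its class; the barrier at ωB97M-V/def2-TZVP should lie within 2.6 kcal/mol of that: it held in eight of ten or more of these steps. If nothing is added, this step's barrier at B3LYP-D3(BJ)/def2-SVP is 0.6 kcal/mol off the one at ωB97M-V/def2-TZVP; once the median is added the distance is 1.4 kcal/mol (the sum: 31.4 kcal/mol): within the allowance; here the barrier at B3LYP-D3(BJ)/def2-SVP taken as it is lies nearer than the sum. This step belongs to the 289 steps counted.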